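`C[N-:8][N+:5]#[C:7]C(F)(F)F.CN(C)C(=O)[C:4]#[CH:2]`

Start with the bonds. C7-C4 forms. N8-C2 forms. Those are the two new bonds, and they are all that has to be made. Nothing is broken outright in the drawing.

Now the structures. One partner is `C[N-:8][N+:5]#[C:7]C(F)(F)F`. It carries a methyl group on N8, which holds the formal negative charge. N5 is the positive atom in the middle, and C7 bears the trifluoromethyl group. The other partner is `CN(C)C(=O)[C:4]#[CH:2]`. C2 is the terminal alkyne carbon with its hydrogen. C4 is the inner alkyne carbon, bonded to the carbonyl carbon of the dimethylamide group. I join C7 to C4 and N8 to C2, and I get `CN(C)C(=O)[c:4]1[c:7](C(F)(F)F)[n:5][n:8](C)[cH:2]1`. I check the ring as drawn: C4, C7, N5, N8, C2. Five atoms. The trifluoromethyl group and the amide group end up on neighbouring ring carbons, C7 and C4. The methyl group on N8 stands next to C2.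

What do I want to know? Where on the path does the transition state lie? How long are the two new bonds there? Has one of them come further than the other? How high is the barrier? Does the path hold an intermediate?

I need conventions before any number. On bond orders, bond orders are Wiberg bond orders in the IAO basis. On energies, what follows is electronic energy at B3LYP-D3(BJ)/def2-SVP in the gas phase wherever nothing else is named, with each barrier counted from the complex of the two partners.

I take the shape of the path to begin with. The path runs in one stage. That settles the intermediate.

Now the top of the climb. I look at the two gaps, C7 to C4 and N8 to C2, and at the energy. In the calculation, 22% into the stretch of the path in which the bonds change, the electronic energy at B3LYP-D3(BJ)/def2-SVP in the gas phase stands at 11.9 kcal/mol above the complex of the two partners; C7-C4 is 2.37 Å long (bond order 0.20), N8-C2 is 2.36 Å long (0.21). Is this the saddle point itself? Yes: the transition state lies at 22% of the stretch of the path in which the bonds change. What about its character? Judged by how far the bond changes have come, the transition state is early. And the two bonds against each other? The computed bond orders say that at the transition state, N8-C2 and C7-C4 are about equally far along.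

The barrier, then. The climb comes out as an 11.9 kcal/mol barrier in electronic energy above the complex of the two partners at B3LYP-D3(BJ)/def2-SVP in the gas phase. A second level on the same geometry gives a 13.1 kcal/mol barrier in electronic energy above the complex of the two partners at ωB97M-V/def2-TZVP//B3LYP-D3(BJ)/def2-SVP in the gas phase.

I go past the saddle point and ask where each new bond reaches its midpoint of change. For the carbon-carbon bond, C7-C4 is half changed at 51% of the stretch of the path in which the bonds change. For the nitrogen-carbon bond, N8-C2 is half changed at 53% of that stretch.

What remains is the product end. I look at the same two distances, now as ring bonds, and at the energy of the closed ring. Close to the end, 97% into the stretch of the path in which the bonds change, the electronic energy at B3LYP-D3(BJ)/def2-SVP in the gas phase stands at 85.3 kcal/mol below the complex of the two partners; C7-C4 is 1.48 Å long (bond order 1.22), N8-C2 is 1.42 Å long (1.21).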